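In `CC[C:1](=[O:2])[CH-:6][N+:9]#[C:8]C(F)F>>CC[c:1]1[o:2][c:8](C(F)F)[n:9][cH:6]1`, C1 bears an ethyl group and is doubly bonded to O2, and its third neighbour is C6. C6 carries a hydrogen and the formal negative charge, and it is joined to N9, which carries the formal positive charge. N9 is triply bonded to C8, and C8 bears the difluoromethyl group. O2 and C8 therefore stand at the two ends of a chain of five atoms, O2, C1, C6, N9 and C8, and one new bond is drawn: C8-O2 forms and the chain becomes a ring. The product as drawn has a five-membered ring that carries the ethyl group and the difluoromethyl group, and neither formal charge remains.

The step drawn here, read from left to right, is a ring closure of a C-acyl nitrile ylide to an oxazole.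

Two questions stand open. How high is the saddle point between the two ends of this path? And how far does that height depend on the kind of energy in which it is quoted?

Energies are given in electronic energy at ωB97M-V/def2-TZVP//B3LYP-D3(BJ)/def2-SVP in the gas phase and a barrier is counted from the reactant at its lowest located minimum, unless something else is named. The calculation assigns the saddle point a 3.0 kcal/mol barrier above the reactant at its lowest located minimum, in electronic energy at ωB97M-V/def2-TZVP//B3LYP-D3(BJ)/def2-SVP in the gas phase. With zero-point energy included, the same saddle point has a 2.8 kcal/mol barrier above the reactant at its lowest located minimum, in electronic energy with zero-point energy at ωB97M-V/def2-TZVP//B3LYP-D3(BJ)/def2-SVP in the gas phase. The enthalpy of activation is the difference in enthalpy between the saddle point and the reactant, the heat taken up at constant pressure in reaching the saddle point. For this step the computed value is a 2.4 kcal/mol barrier above the reactant at its lowest located minimum, in enthalpy at ωB97M-V/def2-TZVP//B3LYP-D3(BJ)/def2-SVP in the gas phase.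

Free energy is the next kind, and the harmonic treatment gives a 2.9 kcal/mol barrier above the reactant at its lowest located minimum, in free energy (harmonic, 1 atm) at ωB97M-V/def2-TZVP//B3LYP-D3(BJ)/def2-SVP in the gas phase. With the low modes treated after Grimme, the saddle point has a 3.1 kcal/mol barrier above the reactant at its lowest located minimum, in free energy (low modes after Grimme, 1 atm) at ωB97M-V/def2-TZVP//B3LYP-D3(BJ)/def2-SVP in the gas phase. Last comes the standard state, where the treatment after Grimme gives a 3.1 kcal/mol barrier above the reactant at its lowest located minimum, in free energy (low modes after Grimme, 1 M) at ωB97M-V/def2-TZVP//B3LYP-D3(BJ)/def2-SVP in the gas phase. The harmonic treatment at that same standard state gives a 2.9 kcal/mol barrier above the reactant at its lowest located minimum, in free energy (harmonic, 1 M) at ωB97M-V/def2-TZVP//B3LYP-D3(BJ)/def2-SVP in the gas phase.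

What remains is where the path leads, which is `CCc1cnc(C(F)F)o1`. The path has a -40.2 kcal/mol reaction energy between the minima at the two ends of the path, in electronic energy at B3LYP-D3(BJ)/def2-SVP in the gas phase. The same path has a -47.6 kcal/mol reaction energy between the minima at the two ends of the path, in electronic energy at ωB97M-V/def2-TZVP//B3LYP-D3(BJ)/def2-SVP in the gas phase.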